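`COC[N+:7](=[CH2:9])[B-:1](F)(F)[CH2:4]/[CH:2]=[CH:3]/C>>COC[N:7]([CH2:9][C@H:3](C)[CH:2]=[CH2:4])[B:1](F)F`

`CC(C)[N+:7](=[CH2:9])[B-:1](F)(F)[CH2:4]/[CH:2]=[CH:3]/C>>CC(C)[N:7]([CH2:9][C@H:3](C)[CH:2]=[CH2:4])[B:1](F)F`

Each of the two reactions drawn here, read from left to right, is a transfer of the allyl group from boron to the imine carbon within the adduct of an allylborane with an imine, over a ring of six, giving an aminoborane.

The single change between the two structures is the group on N7: the methoxymethyl member carries a methoxymethyl group there, the isopropyl member an isopropyl group. Everything else is common to both reactants. N7 bears a formal positive charge and is double-bonded to C9, a methylene carbon. N7 is also bonded to B1, which bears a formal negative charge, two fluorines and a four-carbon chain: the methylene carbon C4 is attached to boron, C2 and C3 share the double bond, and C3 carries a methyl group. In both reactions C3-C9 forms and C4-B1 breaks. C2-C4 rises to a double bond, while C3-C2 and N7-C9 each drop to a single bond. The varied group stands on N7, an atom of the reacting ring, next to C9, the carbon of the new bond, and next to B1, the boron of the broken bond. Each product is a neutral molecule in which N7 carries the varied group, C9 and a boron with two fluorines. C9 is attached to C3, now a stereocentre bearing the methyl group and the vinyl group made of C2 and C4.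

No structure is optimised anew for either level: the geometries are those of B3LYP-D3(BJ)/def2-SVP; the barriers are given in electronic energy, in the gas phase; for either member a barrier is the height above the reactant at its lowest located minimum; two barriers that lie 1.0 kcal/mol or less apart count as too close to call. The members are compared by their boat transition states, and the chair ones are left out.

The methoxymethyl member's barrier stands at 9.6 kcal/mol and the isopropyl member's at 14.1 kcal/mol at B3LYP-D3(BJ)/def2-SVP, a gap of 4.5 kcal/mol with the methoxymethyl member as the lower.

The barriers at B3LYP-D3(BJ)/def2-TZVP are 11.1 kcal/mol for the methoxymethyl member and 15.6 kcal/mol for the isopropyl member, a gap of 4.5 kcal/mol with the methoxymethyl member as the lower.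

With the change of level the methoxymethyl member's barrier moves by +1.5 kcal/mol and the isopropyl member's by +1.5 kcal/mol; the gap, the isopropyl member's barrier less the methoxymethyl member's, stays at +4.5 kcal/mol: unchanged to the tenth.

With 101 pairs of 97 reactions of this class counted, 1.5 kcal/mol is the median size of a barrier's move and 0.3 kcal/mol that of a gap's; eight of ten gaps move by 0.5 kcal/mol or less; of the 71 pairs whose gap is called at B3LYP-D3(BJ)/def2-SVP, the order at B3LYP-D3(BJ)/def2-TZVP is the same in 66, the reverse in none and too close to call in 5; this pair is one of those counted.

For a further pair of this class, the gap at B3LYP-D3(BJ)/def2-SVP carries over to B3LYP-D3(BJ)/def2-TZVP as it is, within 0.5 kcal/mol in eight cases of ten; the barriers themselves move at least twice as far: 1.5 kcal/mol in the median against 0.3 kcal/mol; these numbers leave aside how near either level comes to the truth.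

This pair's gap moves by 0.0 kcal/mol, within the allowance of 0.5 kcal/mol; the order of the two holds, with the methoxymethyl member the lower at B3LYP-D3(BJ)/def2-SVP as at B3LYP-D3(BJ)/def2-TZVP.

How often such an estimate holds was counted on some computed cases of the class; for further cases it may hold less often.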